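`C/C(Br)=[C:9]1/[CH2:1][C:6](=O)[O:3]1`

Bonds to break: C1-C6 and O3-C9, in `C/C(Br)=[C:9]1/[CH2:1][C:6](=O)[O:3]1>>CC(Br)=[C:9]=[CH2:1].O=[C:6]=[O:3]`. The step drawn here, read from left to right, is a loss of carbon dioxide from a 4-alkylidene beta-lactone to an allene. The reactant, `C/C(Br)=[C:9]1/[CH2:1][C:6](=O)[O:3]1`, has a four-membered ring of C9, C1, C6 and O3. C1 is a methylene carbon between C9 and C6. C6 is the ring's carbonyl carbon, bonded to O3 and carrying its own doubly bonded oxygen. C9 holds O3 and, outside the ring, a double bond to a carbon bearing a bromine and a methyl group. Two molecules stand on the product side. `[CH2:1]=[C:9]=C(C)Br` is the allene, with C9 as its middle carbon and C1 as its terminal methylene. `O=[C:6]=[O:3]` is carbon dioxide, built from C6, O3 and the carbonyl oxygen. Note for later: no pair of atoms is newly joined here. C1-C9 rises to a double bond, and C6-O3 rises to a double bond. Only the level of the energy changes: the geometries are those of B3LYP-D3(BJ)/def2-SVP; each reaction energy is taken between the separate, relaxed molecules of the two sides; the energies are electronic, in the gas phase. From B3LYP/def2-SVP to B3LYP-D3(BJ)/def2-SVP this step's reaction energy goes from -2.3 kcal/mol to 0.9 kcal/mol: a shift of +3.2 kcal/mol; the reaction energy's sign turns between the two levels. Among the 60 steps counted for this class, the median shift is +3.3 kcal/mol, with eight of ten between +2.9 kcal/mol and +4.5 kcal/mol; among those counted, this step lies inside that span. As to a further step of the class, the reaction energy at B3LYP-D3(BJ)/def2-SVP is estimated as the one at B3LYP/def2-SVP plus 3.3 kcal/mol, allowing 1.2 kcal/mol (how far the span above reaches from its median); such a margin covers the move from one level to the other and says nothing of the error left at the second. Applied to this step, the rule turns -2.3 kcal/mol into 1.0 kcal/mol (plus 3.3 kcal/mol); at B3LYP-D3(BJ)/def2-SVP the calculation gives 0.9 kcal/mol; 0.1 kcal/mol apart, inside the margin.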